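`C=C/[CH:5]=[N+:8](\C)[CH2-:9].C/[CH:1]=[CH:2]/OC(F)(F)F`

Five atoms make up the ring in which the bonds change, C5, N8 and C9 of the dipole and C1 and C2 of the alkene, as drawn in `C=C/[CH:5]=[N+:8](\C)[CH2-:9].C/[CH:1]=[CH:2]/OC(F)(F)F>>C=C[C@H:5]1[N:8](C)[CH2:9][C@H:1](C)[C@H:2]1OC(F)(F)F`. In the dipole `C=C/[CH:5]=[N+:8](/[CH2-:9])C`, N8 bears a methyl group and a formal positive charge, C9 a formal negative charge, and C5 a vinyl group. The alkene `C/[CH:1]=[CH:2]/OC(F)(F)F` carries a methyl group on C1 and a trifluoromethoxy group on C2. C5-C2 and C9-C1 form in this step, while C5-N8 and C2-C1 each drop to a single bond. The second member is built from `[CH2-:9]/[N+:8](C)=[CH:5]/CC` and the same alkene: an ethyl group stands on C5 in place of the vinyl group, and nothing else differs. The change sits directly on a reacting atom, one that gains a bond. The vinyl group brings a carbon-carbon double bond next to C5, and the ethyl group has saturated carbons there. What does this exchange do to the barrier, and what happens to the two new bonds at the transition state? For the energies, unless something else is named, an energy here is an electronic energy at ωB97M-V/def2-TZVP on geometries from B3LYP-D3(BJ)/def2-SVP in the gas phase and a barrier is counted from the separated molecules. In the calculation, going from the vinyl member to the ethyl member lowers the barrier in electronic energy above the separated molecules at ωB97M-V/def2-TZVP//B3LYP-D3(BJ)/def2-SVP in the gas phase by 4.8 kcal/mol, from -0.4 kcal/mol to -5.2 kcal/mol.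

Both transition states are exo. Endo and exo go by the alkene's methyl group here, and not by its ether group. The group stands on C5. The next bond to ask about is C5-C2. C5-C2 at the transition state of the vinyl member, 2.41 Å, is shorter than that bond at the transition state of the ethyl member, 2.52 Å. C9 lies at the other end of the dipole from C5, and the second new bond starts there: C9-C1 at the transition state of the ethyl member, 2.53 Å, is longer than that bond at the transition state of the vinyl member, 2.38 Å. Within the ethyl member, C5-C2 at the transition state of the ethyl member, 2.52 Å, and C9-C1, 2.53 Å, are about the same.

How far has each bond come on the way to the product? For this question, bond orders are Wiberg bond orders in the IAO basis, at B3LYP-D3(BJ)/def2-SVP. For the bond on the substituted carbon, the share of its change in bond order that C5-C2 has made at the transition state of the vinyl member, 24%, is larger than that at the transition state of the ethyl member, 17%. At the other end of the dipole, the share of its change in bond order that C9-C1 has made at the transition state of the vinyl member, 28%, is larger than that at the transition state of the ethyl member, 19%. Does either new bond run ahead of the other within a member? C9-C1 and C5-C2 are about equally far along at the transition state of the vinyl member, and at the transition state of the ethyl member, C9-C1 and C5-C2 are about equally far along. Along the path as a whole, the transition state is early in both members.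

The step ends in the closed five-membered rings of `C=C[C@@H]1[C@H](OC(F)(F)F)[C@@H](C)CN1C` and `CC[C@H]1[C@@H](OC(F)(F)F)[C@H](C)CN1C`. For these products, the reaction energy in electronic energy between the separate, relaxed molecules of the two sides at ωB97M-V/def2-TZVP//B3LYP-D3(BJ)/def2-SVP in the gas phase for the vinyl member, -70.5 kcal/mol, is higher than that for the ethyl member, -80.7 kcal/mol.

Does the C9-C1 distance at the transition state go along with the barrier in this pair?

In this pair the lower barrier in electronic energy above the separated molecules at ωB97M-V/def2-TZVP//B3LYP-D3(BJ)/def2-SVP in the gas phase goes with the longer C9-C1 distance at the transition state.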